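In `C[N+:9](=[CH2:3])[N-:5]C(=O)C(F)(F)F.CCOC(=O)[C:2]#[CH:7]>>CCOC(=O)[C:2]1=[CH:7][N:5](C(=O)C(F)(F)F)[N:9](C)[CH2:3]1`, a methyl group sits on N9, a trifluoroacetyl group on N5 and an ethyl ester group on C2, while C3 is a methylene end and C7 bears one hydrogen.

As drawn, from left to right, this step is a 1,3-dipolar cycloaddition of an azomethine imine to an alkyne.

What does the first molecule bring? In `[CH2:3]=[N+:9](C)[N-:5]C(=O)C(F)(F)F` three atoms make up a chain: C3, N9, N5. C3 is double-bonded to N9, N9 has a formal positive charge and N5 a formal negative charge. The carbonyl carbon of the trifluoroacetyl group is bonded directly to N5.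

What does the second molecule bring? `[CH:7]#[C:2]C(=O)OCC` is a terminal alkyne: C2 and C7 share a triple bond, and the carbonyl carbon of the ester is bonded directly to C2.

Which end of the chain meets which end of the alkyne? Two bonds form. C3-C2 joins the methylene end to the alkyne carbon that bears the ester, and N5-C7 joins the acylated nitrogen to the alkyne carbon that bears hydrogen. C3-N9 drops to a single bond, and C2-C7 drops to a double bond.

What is new in `CCOC(=O)[C:2]1=[CH:7][N:5](C(=O)C(F)(F)F)[N:9](C)[CH2:3]1`? A five-membered ring closes through the two new bonds. N5 and N9 now carry no formal charge. C3 is now a ring methylene between N9 and C2, and C7 a ring carbon between C2 and N5.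

Geometries from B3LYP-D3(BJ)/def2-SVP; on them electronic energies in the gas phase, barriers from the separated molecules. This step's barrier reads 8.5 kcal/mol at M06-2X/def2-TZVP and 7.7 kcal/mol at ωB97M-V/def2-TZVP, a move by -0.8 kcal/mol. Over 392 steps of the class, computed alike, that change has a median of -1.1 kcal/mol; its middle eight tenths run from -1.6 kcal/mol to -0.5 kcal/mol: this step lies inside that span. Take the barrier at M06-2X/def2-TZVP of a next step computed alike and add the median of its class; the barrier at ωB97M-V/def2-TZVP should lie within 0.6 kcal/mol of that: it held in eight of ten or more of these steps. Taken as it is, this step's barrier at M06-2X/def2-TZVP misses the one at ωB97M-V/def2-TZVP by 0.8 kcal/mol; with the median added the sum reads 7.4 kcal/mol and misses by 0.3 kcal/mol: within the allowance. This step is itself among the 392 steps counted.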